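At the transition state of this step, are the two new bonds equally long, and how high is the barrier?

The reaction as drawn is `[C:6](CN(Cc1nnn(CC)c1C)C)#[CH:2].C1CC([N:5]=[N+:3]=[N-:9])CCC1>>[c:6]1([n:9][n:3][n:5](C2CCCCC2)[cH:2]1)CN(C)Cc1c(n(CC)nn1)C`. This is a cycloaddition of an azide to a terminal alkyne that gives the 1,4-triazole.

On the alkyne side, C2 is the terminal carbon and carries the hydrogen, while C6 is the inner carbon and carries a methylene group. That methylene group joins a tertiary amine nitrogen with a methyl group on it. A second methylene group links this nitrogen to a ring of two carbons and three nitrogens, which bears an ethyl group and a methyl group.

On the azide side, N5 carries the cyclohexyl ring, N3 is the middle nitrogen with the formal positive charge, and N9 is the terminal nitrogen with the formal negative charge.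

Which bonds have to form? Two bonds form: C2-N5 and C6-N9. Each pairs a substituted atom with an unsubstituted one: C2, with only its hydrogen, meets N5 and its cyclohexyl ring, and C6, with its methylene group, meets the bare N9. The product holds a second five-membered ring. The origin of the energies and structures is OrbMol v2, a neural network potential. The potential imitates ωB97M-V/def2-TZVPD. A small network trained on related steps at the potential's target DFT level corrected both geometries and energies.

Does this unlike pairing leave the two new bonds equally long at the saddle point? C2-N5 at the transition state, 2.14 Å, and C6-N9, 2.14 Å, are about the same. Set beside these, the computation yields a C2-N5 length of 1.35 Å at the product end of the path and C6-N9 at 1.36 Å at the end of the path.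

What do the electrons say about the same two bonds? Bond orders (Wiberg) and charges are those of GFN2-xTB. The saddle point shows a C2-N5 bond order of 0.26 at the saddle point and a C6-N9 bond order of 0.27.

And what of the bonds drawn as multiple in the reactants? Between the alkyne carbons there is a C2-C6 bond order of 2.58 at the saddle. The azide chain has an N5-N3 bond order of 1.47 and an N3-N9 bond order of 2.07.

Which partner hands charge to the other? The substrate has given up electron density at the saddle point, and the cyclohexyl azide has taken up electron density at the transition state.

How high, then, is the barrier? Barriers count from the isolated molecules, in gas-phase electronic energy. The calculation finds an activation barrier of 19.3 kcal/mol. A single initial conformer underlies the barrier.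

How do the products stand against the reactants? The step comes out with a -76.1 kcal/mol reaction energy between the isolated, relaxed molecules of both sides.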